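`CCC[CH2:4][OH:3].FC(F)[C:1](C(F)(F)F)=[O:5]`

Student: How do two hydrogens get from this alcohol to this carbonyl group, and how high is the climb?

Tutor: Begin with what sits on the reacting atoms. C4 carries a propyl group, the oxygen O3 and the hydrogen H4, and O3 carries H3. C1 carries a difluoromethyl group and a trifluoromethyl group, and it is double-bonded to O5. The reaction as drawn is `CCC[CH2:4][OH:3].FC(F)[C:1](C(F)(F)F)=[O:5]>>CCC[CH:4]=[O:3].FC(F)[C@H:1](C(F)(F)F)[OH:5]`. The step drawn here, read from left to right, is an uncatalysed transfer of two hydrogens from an alcohol to a carbonyl group. Reading the two sides against each other, H4-C1 and H3-O5 form; H4-C4 and O3-H3 break. C4-O3 rises to a double bond and C1-O5 drops to a single bond.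

From the structures the forecaster reasoned that one transition state would govern both transfers and that the path would have no intermediate. The forecaster argued that the difluoromethyl and trifluoromethyl groups would make C1 an excellent acceptor for H4 and O5 less basic. It reasoned that the change in H4-C4 would therefore come before the change in H3-O5. The transition state was expected to sit roughly midway. The forecaster judged that a transfer with no assistance would still demand considerable reorganisation and that the fluorinated groups would lower the cost. It guessed a value for the barrier above the complex from these two considerations.

Now to the path: here the level is B3LYP-D3(BJ)/def2-SVP in the gas phase, energies are told in electronic energy and a barrier is measured from the complex of the two partners, save where something else is named. The charges are IAO charges and the bond orders are of Wiberg's kind, in the IAO basis. Watch H4 and H3: once 2% of the stretch of the path in which the bonds change lies behind, the electronic energy at B3LYP-D3(BJ)/def2-SVP in the gas phase has come to 8.7 kcal/mol above the complex of the two partners; H4-C1 measures 1.93 Å (bond order 0.06), H3-O5 measures 1.99 Å (0.04), H4-C4 measures 1.12 Å (0.87), O3-H3 measures 0.97 Å (0.83).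

Where does the transition state lie? 61% of the stretch of the path in which the bonds change lies before the transition state. The blind forecast that the transition state would be central holds: the four forming and breaking bonds have made 46% of their change in bond order at the transition state, on average: by that measure (under 40% early, over 60% late) it is central; where it lies on the way, in per cent of the stretch, is another measure. At the transition state, H4-C4 and H4-C1 are about equally far along, and at the transition state, H3-O5 and O3-H3 are about equally far along.

How high is that point? The calculation gives a barrier of 25.8 kcal/mol at ωB97M-V/def2-TZVP//B3LYP-D3(BJ)/def2-SVP in the gas phase, in electronic energy, above the complex of the two partners, and beside it a barrier of 19.9 kcal/mol at B3LYP-D3(BJ)/def2-SVP in the gas phase, in electronic energy, above the complex of the two partners. The blind forecast of 30.0 kcal/mol for the barrier in electronic energy above the complex of the two partners at B3LYP-D3(BJ)/def2-SVP in the gas phase proved 10.1 kcal/mol too high.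

Do the bonds change together or one after the other? The blind forecast that the path would run in one stage holds: along the path the bonds change in one stage. On the sequence of H4-C4 and H3-O5, the forecast that H4-C4 would change before H3-O5 along the path stays open: the calculation does not settle it. H4-C4 is half changed at 59% of the stretch of the path in which the bonds change, and H3-O5 is half changed at 64% of that stretch.

Now read H4-C1 and H3-O5 again: once 96% of the stretch of the path in which the bonds change lies behind, the electronic energy at B3LYP-D3(BJ)/def2-SVP in the gas phase has come to 1.2 kcal/mol above the complex of the two partners; H4-C1 measures 1.10 Å (bond order 0.84), H3-O5 measures 0.99 Å (0.73), H4-C4 measures 1.75 Å (0.07), O3-H3 measures 1.57 Å (0.14). The point at 96% of that stretch is not the path's end: its energy stands 16.8 kcal/mol above the minimum at the product end of the path. For the whole step the calculation finds a -15.6 kcal/mol reaction energy at B3LYP-D3(BJ)/def2-SVP in the gas phase, in electronic energy, between the minima at the two ends of the path.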